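The five-membered ring that reacts carries a thiophene on one of its two carbons and a carbonyl oxygen on the other, and the thiophene bears a propanoyl group on its other carbon next to sulfur. The step as drawn: `CCC(=O)c1ccc(-[c:7]2[n:3][s:8][c:2](=O)[o:4]2)s1>>CCC(=O)c1ccc([C:7]#[N+:3][S-:8])s1.O=[C:2]=[O:4]`. The step drawn here, read from left to right, is a loss of carbon dioxide from a 1,3,4-oxathiazol-2-one to a nitrile sulfide. On the left stands one molecule, `CCC(=O)c1ccc(-[c:7]2[n:3][s:8][c:2](=O)[o:4]2)s1`. C7 is the ring carbon that bears the thiophene, and C2 is the ring carbon that bears the carbonyl oxygen. Between these two carbons the ring runs one way through O4 alone and the other way through N3 and S8, and neither N3 nor S8 carries a substituent. On the right stand two molecules. One is the nitrile sulfide `CCC(=O)c1ccc([C:7]#[N+:3][S-:8])s1`, with an open chain of C7, N3 and S8 on the thiophene, a positive formal charge on N3 and a negative formal charge on S8. The other is carbon dioxide, `O=[C:2]=[O:4]`, made of C2, O4 and the carbonyl oxygen. Two bonds break, C7-O4 and S8-C2, and both belong to the ring: C7 gives up its oxygen and C2 gives up its sulfur. No bond forms between atoms that were apart on the left. C7-N3, a ring bond on the left, is drawn as a triple bond on the right. C2-O4, also a ring bond on the left, is drawn as a double bond on the right, and O4 is now a terminal atom on C2. S8 stands at the end of the chain, with N3 as its one partner. In this class one molecule becomes two; each reaction energy is the difference between the separate, relaxed molecules of the two sides: what the product side has, less what the reactant side has; geometries, harmonic frequencies and energies are all computed at B3LYP-D3(BJ)/def2-SVP in the gas phase; 298.15 K, every species an ideal gas at 1 atm. In electronic energy the reaction energy is 13.0 kcal/mol, in free energy -0.9 kcal/mol: this step's correction comes to -13.9 kcal/mol. One molecule ends as two, so vibration has turned into free motion: the entropy term alone comes to -12.6 kcal/mol; zero-point energy and thermal enthalpy make up the other -1.3 kcal/mol of the correction. Class aside, over 8,144 computed steps in which one molecule becomes two, none larger than 24 non-hydrogen atoms, the correction has a median of -15.1 kcal/mol, and four in five lie between -17.1 kcal/mol and -13.3 kcal/mol; a step of an unknown class can go by this: take 15.1 kcal/mol off its electronic reaction energy, give or take 2.0 kcal/mol. That margin comes from the steps counted, most of which lose a small molecule, and does not hold for every class: many steps that split a molecule take off about 18 kcal/mol. -14.0 kcal/mol is the median correction of 261 counted steps of this one class; four in five of them lie from -14.4 kcal/mol to -13.8 kcal/mol; this step lies inside that range. The class's rule gives a further step's reaction energy in free energy as its electronic reaction energy less 14.0 kcal/mol, give or take 0.4 kcal/mol, that range's farthest reach from its median; both margins are on the correction between the two kinds of energy, neither on the level's own error. On this step the coarser rule gives -2.1 kcal/mol against -0.9 kcal/mol computed: 1.2 kcal/mol apart, inside the coarser rule's margin of 2.0 kcal/mol. The class's rule yields 13.0 kcal/mol less 14.0 kcal/mol, that is -1.0 kcal/mol, and leaves 0.1 kcal/mol to the computed -0.9 kcal/mol: inside the class's margin of 0.4 kcal/mol; on this step the class's rule is the closer of the two. On the same geometries the more reliable ωB97M-V/def2-TZVP gives this step an electronic reaction energy of +22.3 kcal/mol. In free energy that makes +8.4 kcal/mol, which is uphill, not downhill.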